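`C=[C:6]([C:1](C)=O)/[C:5](N)=[N:8]/C`

The starting structure `C=[C:6](C(C)=O)/[C:5](N)=[N:8]/C` carries three groups on the vinyl carbon C6: a methylene end, an acetyl group and the amidine carbon C5. C5 in turn bears an amino group and is drawn with a double bond to N8, which carries a methyl group. The acetyl carbon, labelled C1 in `C=[C:6]([C:1](C)=O)/[C:5](N)=[N:8]/C`, is joined to C6 and stands three bonds away from N8.

Two groups can move to this nitrogen, and the fork lies there. On path 1, `C=[C:6](C(C)=O)/[C:5](N)=[N:8]/C>>C=[C:6](C(C)=O)[N:8](C)[C-:5]=[NH2+]`, the bond C6-N8 forms and C5-C6 breaks. C5 is left with only two neighbours and is drawn with a formal negative charge beside a positively charged amino nitrogen. The reacting atoms C5, C6 and N8 make a ring of three atoms at the saddle point. On path 2, `C=[C:6]([C:1](C)=O)/[C:5](N)=[N:8]/C>>C=[C:6]=[C:5](N)[N:8](C)[C:1](C)=O`, the bond C1-N8 forms and C1-C6 breaks. C5-C6 rises to a double bond and C5-N8 drops to a single bond. The product `C=[C:6]=[C:5](N)[N:8](C)[C:1](C)=O` is drawn without formal charges, with an allene unit and an amide nitrogen. Here the reacting atoms C1, C6, C5 and N8 make a ring of four atoms.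

From the structures alone, both shifts would be expected to have high barriers. The forecaster reasoned that an acyl carbon should migrate readily toward a nitrogen lone pair. It reasoned that the carbonyl oxygen could take up electron density while the nitrogen attacks. The saddle point of path 2 should then look like an addition to a carbonyl group inside a small ring. The forecaster thought that the neutral closed-shell product with its new amide bond would help as well. For path 1 the forecaster argued that the migrating vinyl carbon would offer no low-lying orbital to the attacking nitrogen. The forecaster judged that the product with a divalent carbon would lie high in energy, and that the saddle point should carry a share of that cost. The forecaster expected that path 2 would have the lower barrier, with a wide gap between the two.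

For all energies, the level is ωB97M-V/def2-TZVP//B3LYP-D3(BJ)/def2-SVP in the gas phase and the energies are given in electronic energy, unless something else is named; a barrier is counted from the minimum at the reactant end of the path. As to which barrier lies below the other, the blind forecast that path 2 would have the lower barrier holds: the barrier in electronic energy above the minimum at the reactant end of the path at ωB97M-V/def2-TZVP//B3LYP-D3(BJ)/def2-SVP in the gas phase on path 2, 45.1 kcal/mol, is lower than that on path 1, 69.5 kcal/mol. On the size of the separation, the blind forecast of 20.0 kcal/mol for the gap by which path 2 would lie below the other, both barriers taken in electronic energy above the minimum at the reactant end of the path at ωB97M-V/def2-TZVP//B3LYP-D3(BJ)/def2-SVP in the gas phase, came out 4.4 kcal/mol too small.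

Each path can now be taken to its saddle point. The optimised three-membered arrangement shows C6-N8 at 1.66 Å and C5-C6 at 1.60 Å at the transition state of path 1. For every statement on charge or bond progress, the charges are IAO charges and the bond orders are of Wiberg's kind, in the IAO basis, at B3LYP-D3(BJ)/def2-SVP. Within that ring, C6-N8 is further along than C5-C6 at the transition state of path 1, and the transition state of path 1 is central. The far end of this path is reached with a reaction energy of 27.5 kcal/mol in electronic energy between the minima at the two ends of the path at ωB97M-V/def2-TZVP//B3LYP-D3(BJ)/def2-SVP in the gas phase on path 1.

The four-membered saddle point has C1-N8 at 1.56 Å and C1-C6 at 2.03 Å at the transition state of path 2. Along its own coordinate, the transition state of path 2 is late. The acetyl carbon in flight and the carbon that it leaves carry a charge of 0.40 e on C1 at the transition state of path 2 and a charge of -0.21 e on C6. Comparing the two product sides, the reaction energy in electronic energy between the minima at the two ends of the path at ωB97M-V/def2-TZVP//B3LYP-D3(BJ)/def2-SVP in the gas phase on path 2, 14.1 kcal/mol, is lower than that on path 1, 27.5 kcal/mol.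

Set side by side from the common starting minimum, the barrier in electronic energy above the minimum at the reactant end of the path at ωB97M-V/def2-TZVP//B3LYP-D3(BJ)/def2-SVP in the gas phase of path 2 lies 24.4 kcal/mol below that of path 1. In the calculation, path 2 is favoured over path 1, of the paths computed.

N8 is the one atom that receives the migrating group on both paths. In the computed charges, the charge on N8 at the transition state of path 2, -0.16 e, is more positive than that at the transition state of path 1, -0.21 e. Which charge on N8 goes with which barrier?

In this pair the lower barrier in electronic energy above the minimum at the reactant end of the path at ωB97M-V/def2-TZVP//B3LYP-D3(BJ)/def2-SVP in the gas phase goes with the less negative charge on N8 at the transition state.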